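`C1CC12[CH:9]=[CH:8][CH:4]=[CH:7]2.COCC[CH:3]=[O:2]`

Both reactions start from the same diene, `C1CC12[CH:9]=[CH:8][CH:4]=[CH:7]2`, a five-membered ring with double bonds between C9 and C8 and between C4 and C7. Its one saturated ring carbon, which joins C9 to C7, also belongs to a three-membered ring. Both reactions also bring in an aldehyde, with C3 as the carbonyl carbon and O2 as the carbonyl oxygen. The bench chemist's drawing is the same in each case, here for the methoxymethyl member: `C1CC12[CH:9]=[CH:8][CH:4]=[CH:7]2.COCC[CH:3]=[O:2]>>COCC[C@H:3]1[C@@H:9]2C3(CC3)[C@@H:7]([CH:4]=[CH:8]2)[O:2]1`. Two bonds form, C9-C3 and C7-O2. C3-O2 drops to a single bond, C9-C8 and C4-C7 each drop to a single bond, and C8-C4 rises to a double bond. In both members the reacting atoms form a ring of six atoms, and the transition state is endo.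

The one change is in the aldehyde. One partner is `COCC[CH:3]=[O:2]`, which carries the methoxymethyl group, and the other is `c1cc(C[CH:3]=[O:2])co1`, which carries the 3-furyl group. Each group is attached to the methylene carbon bonded to C3. That puts the change one carbon away from a reacting atom, on an atom that gains no new bond. The products are `COCC[C@@H]1O[C@@H]2C=C[C@H]1C21CC1` and `C1=C[C@H]2O[C@@H](Cc3ccoc3)[C@@H]1C21CC1`.

A chemist swapping that group has some plain questions. What happens to the barrier? Does the bond at C3 respond to the swap? Does the oxygen end of the aldehyde respond? And where does the step finish in each case?

Energies come in here: energies are given in electronic energy at ωB97M-V/def2-TZVP//B3LYP-D3(BJ)/def2-SVP in the gas phase and a barrier is counted from the separated molecules, unless something else is named. For this pair of aldehydes, going from the methoxymethyl member to the 3-furyl member lowers the barrier in electronic energy above the separated molecules at ωB97M-V/def2-TZVP//B3LYP-D3(BJ)/def2-SVP in the gas phase by 2.5 kcal/mol, from 23.7 kcal/mol to 21.2 kcal/mol.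

Now to the transition states, bond by bond. For what follows, bond orders are Wiberg bond orders in the IAO basis, at B3LYP-D3(BJ)/def2-SVP. The group stands next to C3, so the bond to look at is the one C3 gains, C9-C3, set against C7-O2 at the oxygen end. In the calculation, at the transition state of the methoxymethyl member, C9-C3 is further along than C7-O2, and at the transition state of the 3-furyl member, C9-C3 is further along than C7-O2. Setting the two structures side by side, the two members are about the same in the C9-C3 distance, the C7-O2 distance, the share of its change in bond order that C9-C3 has made and the share of its change in bond order that C7-O2 has made, all at the transition state. As for the position along the path, the transition state is central in both members.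

Then the products: the reaction energy in electronic energy between the separate, relaxed molecules of the two sides at ωB97M-V/def2-TZVP//B3LYP-D3(BJ)/def2-SVP in the gas phase for the methoxymethyl member, -8.0 kcal/mol, and that for the 3-furyl member, -8.9 kcal/mol, are about the same.

The method that built the geometries has its own pair of barriers: the barrier in electronic energy above the separated molecules at B3LYP-D3(BJ)/def2-SVP in the gas phase for the methoxymethyl member, 20.5 kcal/mol, is higher than that for the 3-furyl member, 17.9 kcal/mol.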